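Bonds to make and break in `C[Si](C)(C)OC[CH2:9][N+:3]#[C-:8]>>C[Si](C)(C)OC[CH2:9][C:8]#[N:3]`: C9-C8 forms, C9-N3 breaks. That is the whole list, one bond made and one lost.

Read the reactant along its chain, starting at silicon: a trimethylsilyl group on oxygen, an unlabelled methylene carbon, then the methylene carbon C9, then N3, then C8 at the very end. N3 carries a formal plus charge and C8 a formal minus charge, and a triple bond joins the two. So this is an isocyano group, tied to the chain through its nitrogen.

Now the product along the same chain: the trimethylsilyl group, oxygen, the unlabelled methylene carbon, C9, then C8, then N3 at the end. This is a cyano group, tied to the chain through its carbon, and both formal charges are gone. The triple bond between the two end atoms is drawn in both structures.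

So, reading the drawings: C9 lets go of N3 and ends up on C8, the atom next door, and the two end atoms trade places. Nitrogen is inner in the reactant and terminal in the product; carbon goes the other way. The silicon-oxygen bond and the rest of the chain up to C9 stand unchanged in both drawings. The two structures are isomers, with the same atoms and a new connection at C9.

How high is the barrier to this transfer of C9?

Energies are electronic, at B3LYP-D3(BJ)/def2-SVP; the barrier is counted from the minimum at the reactant end of the path; each number in a solvent rests on single points at the gas-phase geometries and is set against the gas phase; 0.5 kcal/mol or less counts as about the same.

For this shift of C9 the calculation finds a barrier of 44.2 kcal/mol in the gas phase.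

C9 keeps its two hydrogens in both drawn structures.

The conductor-like model raises the barrier by 0.4 kcal/mol in acetonitrile and raises it by 0.2 kcal/mol in toluene: both count as about the same as in the gas phase.

SMD lowers the barrier by 0.1 kcal/mol in acetonitrile and lowers it by 0.2 kcal/mol in toluene: both count as about the same as in the gas phase.

The conductor-like model and SMD lie within 0.5 kcal/mol of each other in the barrier, for each solvent.

Charges are IAO charges.

The labelled atoms are C9, the methylene carbon of the chain, and N3 and C8, the nitrogen and carbon of the isocyano group as drawn; at them C9-C8 forms and C9-N3 breaks.

The labelled atoms bear about as much charge, whatever its sign, at the transition state as at the reactant end of the path.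

Take 100 steps computed alike whose labelled atoms bear about as much charge, signs aside, at the transition state: acetonitrile in the conductor-like model lowers the barrier in 51 of them, leaves it about the same in 33 and raises it in 16; this step is among the 33 with about the same barrier; in SMD acetonitrile leaves this step's barrier about the same.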